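On seeing these structures the forecaster thought of one thing: a bridged lactone that would throw out carbon dioxide and leave a benzene ring behind. You can follow that on the drawing. The reactant is `CS[C:2]1=[CH:3][C@:4]2(c3ccccc3)[CH:9]=[CH:8][C@H:11]1[C:7](=O)[O:10]2`. C4, which carries the phenyl group, and C11 are the two bridgeheads. The ring oxygen O10 is bonded to C4 and to the carbonyl carbon C7, and C7 is bonded to C11. The methylthio group sits on C2, which is double-bonded to C3, and a second double bond joins C8 and C9. Two bonds break, C11-C7 and C4-O10, and what you get is `O=C=O` and `CSc1cccc(-c2ccccc2)c1`.

The step drawn here, read from left to right, is a retro-Diels-Alder loss of carbon dioxide from the bicyclic adduct of a 2-pyrone and an alkyne.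

So what would you ask of this step? You would ask how high the barrier is, how long the two breaking bonds are at the top, and where along the path that top lies. The forecaster reasoned that the new benzene ring and the free carbon dioxide would supply a very strong driving force. It concluded that the transition state should come early. The forecaster argued that C11-C7 should stretch further than C4-O10. The forecaster assumed typical values for bicyclic lactones that lose carbon dioxide, and it reasoned that the new benzene ring would bring the barrier down. The methylthio group on C2 should help a little as well.

Now turn to the calculation, and fix the terms before any energy appears: unless something else is named, an energy here is an electronic energy at ωB97M-V/def2-TZVP on geometries from B3LYP-D3(BJ)/def2-SVP in the gas phase, and a barrier is counted from the reactant at its lowest located minimum. For the two ends of the step the calculation gives a -44.0 kcal/mol reaction energy in electronic energy between the separate, relaxed molecules of the two sides at ωB97M-V/def2-TZVP//B3LYP-D3(BJ)/def2-SVP in the gas phase. And how high is the pass between those two ends? The computed path has a barrier of 14.1 kcal/mol in electronic energy above the reactant at its lowest located minimum at ωB97M-V/def2-TZVP//B3LYP-D3(BJ)/def2-SVP in the gas phase. The blind forecast of 27.0 kcal/mol for the barrier in electronic energy above the reactant at its lowest located minimum at ωB97M-V/def2-TZVP//B3LYP-D3(BJ)/def2-SVP in the gas phase came out 12.9 kcal/mol too high.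

What about the bonds themselves? Take the carbon-carbon bond, where the path begins with a C11-C7 distance of 1.55 Å at the reactant end of the path and arrives at a C11-C7 distance of 1.64 Å at the transition state. The forecast of 2.15 Å for C11-C7 came out 0.51 Å too long. Now take the carbon-oxygen bond, which starts with a C4-O10 distance of 1.48 Å at the reactant end of the path and comes to a C4-O10 distance of 1.90 Å at the transition state. The forecast of 1.95 Å for C4-O10 came out 0.05 Å too long, which counts as a hit. The guess that C11-C7 would stretch further than C4-O10 did not hold.

How many stages does the path have? The path runs in one stage.

And how far along is the top of that path? You need one more convention for this question: by bond order is meant the Wiberg bond order in the IAO basis, by charge the IAO charge, at B3LYP-D3(BJ)/def2-SVP. The two breaking bonds appear as C11-C7 with a bond order of 0.77 at the transition state and C4-O10 with a bond order of 0.47. Inside the carbon ring stand C8-C9 with a bond order of 1.81 and C2-C3 with a bond order of 1.65. In the departing unit you find O10-C7 with a bond order of 1.33. Put those bond orders on a scale from reactant to product. C11-C7 stands at 15% of its change in bond order, and C4-O10 stands at 45% of its change in bond order. At the transition state, C11-C7 is less advanced than C4-O10. On average the two breaking bonds stand at 30% of their change in bond order at the transition state. The blind forecast that the transition state would be early holds: this is an early transition state.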